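`C[Si:8](C)(C)[C:7](CC#N)=[O:1]`

On the carbonyl carbon C7 of the reactant stand three groups: the oxygen O1 through a double bond, the trimethylsilyl group through the single bond to Si8, and a methylene group that carries a cyano group. The reactant is `C[Si:8](C)(C)[C:7](CC#N)=[O:1]`, and the reaction as drawn is `C[Si:8](C)(C)[C:7](CC#N)=[O:1]>>C[Si:8](C)(C)[O:1][C:7]CC#N`. The step drawn here, read from left to right, is a 1,2-shift of silicon from carbon to oxygen in an acylsilane. Si8 has four carbon neighbours in the reactant: three methyl carbons and C7. O1 is terminal, bonded to C7 alone and bearing no hydrogen. Si8 and O1 are both attached to C7 and share no bond with each other. The methylene carbon next to C7 bears two hydrogens, and it separates the cyano group from the carbonyl carbon. Neither side of the arrow carries a formal charge, and each side is one molecule of the same composition, so the two structures are isomers. The three methyl groups, the methylene group and the cyano group are drawn alike on both sides. The bond changes are confined to three atoms, C7, O1 and Si8. The bond Si8-C7 breaks, the new bond Si8-O1 forms, and C7-O1 drops to a single bond. In the product, `C[Si:8](C)(C)[O:1][C:7]CC#N`, O1 links Si8 and C7, Si8 again has four neighbours, and C7 bears O1 and the methylene group as its two neighbours, which makes it a carbene carbon as drawn. B3LYP-D3(BJ)/def2-SVP, gas phase, for energies, geometries and harmonic frequencies alike; in this class one molecule passes through the saddle point, and both barriers count from the reactant at its lowest located minimum. The energy that vibrations keep at absolute zero, the zero-point energy, differs between starting point and saddle point: that difference is added. The barrier goes from 39.9 kcal/mol in electronic energy to 38.7 kcal/mol with zero-point energy: by -1.2 kcal/mol. 81 reactions of the class are counted: their median correction is -0.7 kcal/mol, and four of five run from -1.1 kcal/mol to -0.4 kcal/mol. Among these reactions a correction of -0.7 kcal/mol brought the electronic barrier to the one with zero-point energy, within a margin of 0.4 kcal/mol, in at least four cases in five. Here: 39.9 kcal/mol less 0.7 kcal/mol leaves 39.2 kcal/mol, against 38.7 kcal/mol computed: 0.5 kcal/mol apart, outside the margin.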